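The diene `[CH2:3]=[C:2](C)[C:7](=[CH2:8])F` carries a methyl group on C2 and a fluorine on C7, and C2 and C7 are joined to each other. Its two ends, C3 and C8, are bare methylene groups. The aldehyde `[O:1]=[CH:5]c1cc(F)cc(F)c1` has its carbonyl carbon C5 attached to a phenyl ring with fluorines on both meta positions, and O1 is the carbonyl oxygen.

What does the step make of them? The step as drawn is `C[C:2](=[CH2:3])[C:7](F)=[CH2:8].Fc1cc(F)cc([CH:5]=[O:1])c1>>C[C:2]1=[C:7](F)[CH2:8][O:1][C@@H:5](c2cc(F)cc(F)c2)[CH2:3]1`.

As drawn, from left to right, this step is a hetero-Diels-Alder reaction of a diene with a heterodienophile.

Which bonds change? Two bonds form: C3-C5 and C8-O1. C5-O1 drops to a single bond, C3-C2 and C7-C8 each drop to a single bond, and C2-C7 rises to a double bond. At the transition state the reacting atoms form a ring of six atoms, on the exo path.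

What should the structures cost? The forecaster reasoned that the strong carbonyl pi bond would make the aldehyde a poor partner for this diene. It thought that the fluorine on C7 would withdraw electrons and that the methyl on C2 would add a little density. The two meta fluorines should make the aldehyde a better acceptor. The forecaster concluded that a barrier would remain even with that help.

What should the step release? The forecaster reasoned that pi bonds would be traded for sigma bonds, one of them a carbon-oxygen bond. It expected the strong carbonyl pi bond to trim the gain. The fluorine would stay on a vinylic carbon, and the forecaster expected little change from that. The step should run downhill overall.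

How high is the climb? The setting, unless another is named: electronic energy, ωB97M-V/def2-TZVP//B3LYP-D3(BJ)/def2-SVP, the gas phase, with a barrier measured from the separated molecules. The calculation finds a 27.8 kcal/mol barrier in electronic energy above the separated molecules at ωB97M-V/def2-TZVP//B3LYP-D3(BJ)/def2-SVP in the gas phase. The blind forecast of 28.0 kcal/mol for the barrier in electronic energy above the separated molecules at ωB97M-V/def2-TZVP//B3LYP-D3(BJ)/def2-SVP in the gas phase turned out 0.2 kcal/mol too high, which counts as a hit.

What happens to that figure as other terms enter? Zero-point energy brings a 29.0 kcal/mol barrier in electronic energy with zero-point energy above the separated molecules at ωB97M-V/def2-TZVP//B3LYP-D3(BJ)/def2-SVP in the gas phase. Enthalpy stands next, with a 28.5 kcal/mol barrier in enthalpy above the separated molecules at ωB97M-V/def2-TZVP//B3LYP-D3(BJ)/def2-SVP in the gas phase.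

The free energy of activation is the free energy of the saddle point minus that of the separated starting molecules, with thermal motion counted in. This step has a 41.8 kcal/mol barrier in free energy (harmonic, 1 atm) above the separated molecules at ωB97M-V/def2-TZVP//B3LYP-D3(BJ)/def2-SVP in the gas phase. The treatment of the low modes comes next, with a 43.0 kcal/mol barrier in free energy (low modes after Grimme, 1 atm) above the separated molecules at ωB97M-V/def2-TZVP//B3LYP-D3(BJ)/def2-SVP in the gas phase. A change of standard state leaves a 40.0 kcal/mol barrier in free energy (harmonic, 1 M) above the separated molecules at ωB97M-V/def2-TZVP//B3LYP-D3(BJ)/def2-SVP in the gas phase. With both choices made, the calculation arrives at a 41.1 kcal/mol barrier in free energy (low modes after Grimme, 1 M) above the separated molecules at ωB97M-V/def2-TZVP//B3LYP-D3(BJ)/def2-SVP in the gas phase.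

Where does the step lead? The path ends with a reaction energy of -19.2 kcal/mol in electronic energy between the minima at the two ends of the path at B3LYP-D3(BJ)/def2-SVP in the gas phase. The better level gives a reaction energy of -22.2 kcal/mol in electronic energy between the minima at the two ends of the path at ωB97M-V/def2-TZVP//B3LYP-D3(BJ)/def2-SVP in the gas phase. The free molecules show a reaction energy of -24.8 kcal/mol in electronic energy between the separate, relaxed molecules of the two sides at ωB97M-V/def2-TZVP//B3LYP-D3(BJ)/def2-SVP in the gas phase. The blind forecast of -21.0 kcal/mol for the reaction energy in electronic energy between the separate, relaxed molecules of the two sides at ωB97M-V/def2-TZVP//B3LYP-D3(BJ)/def2-SVP in the gas phase turned out 3.8 kcal/mol too high.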